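Two bonds have to be made in `Br[C:2]#[N+:6][O-:5].CC(C)N(C)[C:4]#[N:8]>>CC(C)N(C)[c:4]1[o:5][n:6][c:2](Br)[n:8]1`: C2-N8 and O5-C4. No bond is drawn as breaking. C2 carries the bromine, N6 the formal plus charge, O5 the formal minus charge. C4 carries the amine nitrogen with its methyl and isopropyl groups, and N8 is the end of that cyano group. C2-N6 and N8-C4 are triple bonds on the left and ring bonds on the right. The ring has five atoms: C4, O5, N6, C2 and N8. The step drawn here, read from left to right, is a 1,3-dipolar cycloaddition of a nitrile oxide to a nitrile.

I have one saddle point and I want its barrier. How high is it? From which zero do I count it? What happens to the number when the same geometries go to another level of theory? And where does the step end up? I fix the convention before I touch an energy: what follows is electronic energy at ωB97M-V/def2-TZVP on geometries from B3LYP-D3(BJ)/def2-SVP in the gas phase wherever nothing else is named, with each barrier counted from the separated molecules. The calculation gives a barrier of 10.9 kcal/mol in electronic energy above the separated molecules at ωB97M-V/def2-TZVP//B3LYP-D3(BJ)/def2-SVP in the gas phase for this saddle point.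

That is one number. I hold the saddle point still and look at the zero. The same saddle point then carries a barrier of 16.8 kcal/mol in electronic energy above the complex of the two partners at ωB97M-V/def2-TZVP//B3LYP-D3(BJ)/def2-SVP in the gas phase. Both numbers are correct, and they belong to one structure.

How far apart do the two zeros lie at the level of the geometries? I look there next. Counted from the complex of the two partners the barrier in electronic energy at B3LYP-D3(BJ)/def2-SVP in the gas phase is 7.3 kcal/mol higher than counted from the separated molecules. Keep basis-set superposition in mind: with a double-zeta basis, partners that sit close use each other's basis functions, so the complex and the saddle point both come out a few kcal/mol too low relative to the separated molecules.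

Now I return to the separated molecules as my zero and vary the level. With the saddle point and the minima on both sides kept as optimised at B3LYP-D3(BJ)/def2-SVP, the barrier in electronic energy above the separated molecules in the gas phase comes to 7.0 kcal/mol at B3LYP-D3(BJ)/def2-SVP, 10.2 kcal/mol at B3LYP/6-31G(d), 9.2 kcal/mol at B3LYP-D3(BJ)/def2-TZVP, 13.8 kcal/mol at ωB97X-D/def2-TZVP and 10.9 kcal/mol at ωB97M-V/def2-TZVP. I set each level against the level of the geometry, one by one. Going from B3LYP-D3(BJ)/def2-SVP to B3LYP/6-31G(d)//B3LYP-D3(BJ)/def2-SVP, in electronic energy in the gas phase, raises the barrier, counted from the separated molecules, by 3.2 kcal/mol. Next, going from B3LYP-D3(BJ)/def2-SVP to B3LYP-D3(BJ)/def2-TZVP//B3LYP-D3(BJ)/def2-SVP, in electronic energy in the gas phase, raises the barrier, counted from the separated molecules, by 2.2 kcal/mol. Finally, going from B3LYP-D3(BJ)/def2-SVP to ωB97X-D/def2-TZVP//B3LYP-D3(BJ)/def2-SVP, in electronic energy in the gas phase, raises the barrier, counted from the separated molecules, by 6.8 kcal/mol.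

What remains is where the step leads, from the two partners to the ring of `CC(C)N(C)c1nc(Br)no1`. The path shows a reaction energy of -61.6 kcal/mol in electronic energy between the minima at the two ends of the path at B3LYP-D3(BJ)/def2-SVP in the gas phase. The step comes with a reaction energy of -67.7 kcal/mol in electronic energy between the minima at the two ends of the path at ωB97M-V/def2-TZVP//B3LYP-D3(BJ)/def2-SVP in the gas phase.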